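In `[SiH3:3][CH2:6][CH2:1][F:7]>>[SiH3:3][F:7].[CH2:6]=[CH2:1]` the drawn bonds at stake are plain: Si3-F7 forms, while Si3-C6 and C1-F7 break. C6-C1 rises to a double bond, and the two carbons leave as `[CH2:6]=[CH2:1]`, with the silicon and the fluorine departing as `[F:7][SiH3:3]`. The fluorine starts on C1 and the silicon sits on C6. The fluorine has to end up on Si3, two carbons away from where it began in the chain.

The step drawn here, read from left to right, is a four-centre beta-elimination of a 2-substituted ethylsilane.

Anyone planning to work with this molecule wants to know what it costs to get over the hump. The saddle point and the minima on both sides were optimised at B3LYP-D3(BJ)/def2-SVP, and every other level named here is a single point on those same structures. How high is the barrier at each level? What does the reaction energy come to? And how far does each single point sit from the level that made the structures?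

What follows is electronic energy at B3LYP-D3(BJ)/def2-SVP in the gas phase wherever nothing else is named, with each barrier counted from the reactant at its lowest located minimum. Getting from `FCC[SiH3]` over the saddle point costs a barrier of 36.2 kcal/mol in electronic energy above the reactant at its lowest located minimum at B3LYP-D3(BJ)/def2-SVP in the gas phase. Take the first single point, and the calculation shows a barrier of 34.2 kcal/mol in electronic energy above the reactant at its lowest located minimum at B3LYP/6-31G(d)//B3LYP-D3(BJ)/def2-SVP in the gas phase. The second single point gives the step a barrier of 32.5 kcal/mol in electronic energy above the reactant at its lowest located minimum at B3LYP-D3(BJ)/def2-TZVP//B3LYP-D3(BJ)/def2-SVP in the gas phase. The third single point gives it a barrier of 39.6 kcal/mol in electronic energy above the reactant at its lowest located minimum at ωB97X-D/def2-SVP//B3LYP-D3(BJ)/def2-SVP in the gas phase.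

Now the balance between starting material and products. The structures' own level assigns the step a reaction energy of -7.3 kcal/mol in electronic energy between the separate, relaxed molecules of the two sides at B3LYP-D3(BJ)/def2-SVP in the gas phase. The first single point carries a reaction energy of -12.3 kcal/mol in electronic energy between the separate, relaxed molecules of the two sides at B3LYP/6-31G(d)//B3LYP-D3(BJ)/def2-SVP in the gas phase. The second carries a reaction energy of -16.0 kcal/mol in electronic energy between the separate, relaxed molecules of the two sides at B3LYP-D3(BJ)/def2-TZVP//B3LYP-D3(BJ)/def2-SVP in the gas phase. The third carries a reaction energy of -4.6 kcal/mol in electronic energy between the separate, relaxed molecules of the two sides at ωB97X-D/def2-SVP//B3LYP-D3(BJ)/def2-SVP in the gas phase.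

Back to the barrier, with the single points taken in the same order as before. For the first, in electronic energy in the gas phase, the change from B3LYP-D3(BJ)/def2-SVP to B3LYP/6-31G(d)//B3LYP-D3(BJ)/def2-SVP lowers the barrier, counted from the reactant at its lowest located minimum, by 2.0 kcal/mol. For the second, in electronic energy in the gas phase, the change from B3LYP-D3(BJ)/def2-SVP to B3LYP-D3(BJ)/def2-TZVP//B3LYP-D3(BJ)/def2-SVP lowers the barrier, counted from the reactant at its lowest located minimum, by 3.7 kcal/mol. For the third, in electronic energy in the gas phase, the change from B3LYP-D3(BJ)/def2-SVP to ωB97X-D/def2-SVP//B3LYP-D3(BJ)/def2-SVP raises the barrier, counted from the reactant at its lowest located minimum, by 3.4 kcal/mol.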